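Two reactions to keep apart. The ethyl member: `CCC(CC)[S@@H+:7][SiH2-:3]>>CCC(CC)[S:7][SiH3:3]`. The 3-chlorophenyl member: `Clc1cccc(C(c2cccc(Cl)c2)[S@H+:7][SiH2-:3])c1>>Clc1cccc(C(c2cccc(Cl)c2)[S:7][SiH3:3])c1`. One class holds both reactions shown: taken from left to right as drawn, either one is a shift of a hydrogen from sulfur to silicon in the Lewis adduct of a silylene with a single thiol molecule, the second half of the insertion into the S-H bond, computed in the gas phase.

Same in the ethyl member and the 3-chlorophenyl member: the three named atoms S7, Si3 and H7, and what happens to their bonds. On the left-hand side of each reaction, S7 carries H7 and is bound to Si3 and to one carbon atom. S7 has a formal plus charge there, and Si3 has a formal minus charge and two hydrogens of its own. On the right-hand side neither S7 nor Si3 has a formal charge. S7 has two neighbours, Si3 and the carbon, and Si3 carries three hydrogens, the former H7 among them. Between the two sides, Si3-H7 is the new bond and S7-H7 is lost, in both members.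

Now the group that changes. The carbon bound to S7 carries two ethyl groups in the ethyl member. In the 3-chlorophenyl member that carbon carries two 3-chlorophenyl groups, each ring with its chlorine meta to the ring carbon attached there. The changed group sits on neither S7 nor Si3 nor H7, on either side of the arrow. It sits on the carbon next to S7. Counting out from Si3 along the chain: S7, then that carbon, then the changed groups.

Only the medium changes; the reaction energies stay electronic and at B3LYP-D3(BJ)/def2-SVP; either member's reaction energy is a difference between the reactant and the product, each at its lowest located minimum: right-hand side less left-hand side; in the solvent model no structure is relaxed again: reactants and products stand as optimised in the gas phase; lower means more negative or less positive, and a lower member is named only where the two differ by more than 1.0 kcal/mol. In the gas phase, -42.8 kcal/mol is computed as the reaction energy of the ethyl member, -44.6 kcal/mol as that of the 3-chlorophenyl member; the 3-chlorophenyl member's reaction energy is the lower of the two, by 1.8 kcal/mol. The reaction energies in a conductor-like polarizable continuum model of acetonitrile are -38.2 kcal/mol (the ethyl member) and -39.7 kcal/mol (the 3-chlorophenyl member): a difference of 1.5 kcal/mol, and the 3-chlorophenyl member lies lower. Run the 3-chlorophenyl member's reaction forwards and the ethyl member's backwards, on paper: the energy of that exchange is the 3-chlorophenyl member's reaction energy less the ethyl member's. Putting the conductor-like model of acetonitrile in place of the gas phase shifts the ethyl member's reaction energy by +4.6 kcal/mol and the 3-chlorophenyl member's by +4.9 kcal/mol; that takes the difference from -1.8 kcal/mol to -1.5 kcal/mol: a change of 0.3 kcal/mol. Within the class (123 counted pairs from 117 reactions), signs aside, the median is 4.3 kcal/mol for a reaction energy's shift and 0.5 kcal/mol for a difference's change, and 0.9 kcal/mol bounds the change in eight pairs out of ten; a lower member can be named in the gas phase in 60 pairs: in the conductor-like model of acetonitrile the same member is lower in 38, the other in none, and the call is too close in 22; this pair is one of the pairs counted for the class. In the case of one more pair from this class, estimate the difference in the conductor-like model of acetonitrile by the one in the gas phase; eight times out of ten the two lie within 0.9 kcal/mol; the lower member stays the lower in 38 of 60 pairs that can be ranked; single reaction energies are shifted at least twice as much, 4.3 kcal/mol against 0.5 kcal/mol in the median; whether the continuum model is right in itself, these counts do not say. This pair's own difference changes by 0.3 kcal/mol between the two settings, within the rule's 0.9 kcal/mol; the ranking is the same both times: the 3-chlorophenyl member lies lower in the gas phase and in the conductor-like model of acetonitrile.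

How often such an estimate holds was counted on some computed cases of the class; for further cases it may hold less often.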